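`[N-:5]=[N+:7]=[O:3].CC(C)(C)[CH:1]=[C:8](C)C`

I start with the alkene. C1 carries a tert-butyl group and one hydrogen. C8 carries two methyl groups. The other partner is a chain of three atoms, N5, N7 and O3, with O3 at one end. I write the step down: `[N-:5]=[N+:7]=[O:3].CC(C)(C)[CH:1]=[C:8](C)C>>CC(C)(C)[C@H:1]1[N:5]=[N:7][O:3][C:8]1(C)C`.

The step drawn here, read from left to right, is a 1,3-dipolar cycloaddition of nitrous oxide to an alkene.

Now the bonds. O3-C8 forms. N5-C1 forms. C8-C1 drops to a single bond, and O3-N7 drops to a single bond. The product ring has five atoms: C1, N5, N7, O3 and C8.

How hard should this be? The forecaster reasoned that nitrous oxide would be a reluctant dipole. It thought that bending the chain would cost distortion energy. The tert-butyl group beside C1 should add to that cost. For the reaction energy, the forecaster reasoned that two new sigma bonds would outweigh the two pi bonds lost. It expected the weak ring nitrogen-oxygen bond and the tert-butyl group pressing on the methyl-bearing carbon to erode that gain. It concluded that the step would run downhill.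

Before any energy, I fix the setting. The setting, unless another is named: electronic energy, ωB97M-V/def2-TZVP//B3LYP-D3(BJ)/def2-SVP, the gas phase, with a barrier measured from the separated molecules.

I begin with the bare saddle point, and the calculation places it at a 27.8 kcal/mol barrier above the separated molecules, in electronic energy at ωB97M-V/def2-TZVP//B3LYP-D3(BJ)/def2-SVP in the gas phase. The blind forecast of 31.0 kcal/mol for the barrier in electronic energy above the separated molecules at ωB97M-V/def2-TZVP//B3LYP-D3(BJ)/def2-SVP in the gas phase was 3.2 kcal/mol too high.

Now I walk through the kinds of energy. Zero-point energy is the vibrational energy that a molecule keeps even at absolute zero. Adding that term, I get a 28.9 kcal/mol barrier above the separated molecules, in electronic energy with zero-point energy at ωB97M-V/def2-TZVP//B3LYP-D3(BJ)/def2-SVP in the gas phase. Enthalpy is next, with a 28.0 kcal/mol barrier above the separated molecules, in enthalpy at ωB97M-V/def2-TZVP//B3LYP-D3(BJ)/def2-SVP in the gas phase. Going from electronic energy to enthalpy at B3LYP-D3(BJ)/def2-SVP in the gas phase moves the barrier, counted from the separated molecules, by 0.2 kcal/mol: the two values count as about the same.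

I turn to free energy and write down a 40.3 kcal/mol barrier above the separated molecules, in free energy (harmonic, 1 atm) at ωB97M-V/def2-TZVP//B3LYP-D3(BJ)/def2-SVP in the gas phase. Going from electronic energy to free energy (harmonic, 1 atm) at B3LYP-D3(BJ)/def2-SVP in the gas phase raises the barrier, counted from the separated molecules, by 12.5 kcal/mol. Treating the low modes after Grimme, I have a 40.5 kcal/mol barrier above the separated molecules, in free energy (low modes after Grimme, 1 atm) at ωB97M-V/def2-TZVP//B3LYP-D3(BJ)/def2-SVP in the gas phase. The standard state comes last, with a 38.4 kcal/mol barrier above the separated molecules, in free energy (harmonic, 1 M) at ωB97M-V/def2-TZVP//B3LYP-D3(BJ)/def2-SVP in the gas phase and a 38.6 kcal/mol barrier above the separated molecules, in free energy (low modes after Grimme, 1 M) at ωB97M-V/def2-TZVP//B3LYP-D3(BJ)/def2-SVP in the gas phase.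

Next I keep the geometries and change the method. With the saddle point and the minima on both sides kept as optimised at B3LYP-D3(BJ)/def2-SVP, the barrier in electronic energy above the separated molecules in the gas phase comes to 21.9 kcal/mol at B3LYP-D3(BJ)/def2-SVP, 25.8 kcal/mol at B3LYP-D3(BJ)/def2-TZVP, 30.9 kcal/mol at M06-2X/def2-TZVP, 26.0 kcal/mol at PBE0-D3(BJ)/def2-TZVP and 27.8 kcal/mol at ωB97M-V/def2-TZVP. I take the shifts one at a time. In electronic energy in the gas phase, the change from B3LYP-D3(BJ)/def2-SVP to B3LYP-D3(BJ)/def2-TZVP//B3LYP-D3(BJ)/def2-SVP raises the barrier, counted from the separated molecules, by 3.9 kcal/mol. In electronic energy in the gas phase, the change from B3LYP-D3(BJ)/def2-SVP to M06-2X/def2-TZVP//B3LYP-D3(BJ)/def2-SVP raises the barrier, counted from the separated molecules, by 9.0 kcal/mol. In electronic energy in the gas phase, the change from B3LYP-D3(BJ)/def2-SVP to PBE0-D3(BJ)/def2-TZVP//B3LYP-D3(BJ)/def2-SVP raises the barrier, counted from the separated molecules, by 4.1 kcal/mol.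

Where does the step lead? The path ends with a reaction energy of -11.6 kcal/mol between the minima at the two ends of the path, in electronic energy at ωB97M-V/def2-TZVP//B3LYP-D3(BJ)/def2-SVP in the gas phase. The geometry's method gives a reaction energy of -5.1 kcal/mol between the minima at the two ends of the path, in electronic energy at B3LYP-D3(BJ)/def2-SVP in the gas phase. The relaxed molecules give a reaction energy of -16.0 kcal/mol between the separate, relaxed molecules of the two sides, in electronic energy at ωB97M-V/def2-TZVP//B3LYP-D3(BJ)/def2-SVP in the gas phase. The blind forecast of -9.0 kcal/mol for the reaction energy in electronic energy between the separate, relaxed molecules of the two sides at ωB97M-V/def2-TZVP//B3LYP-D3(BJ)/def2-SVP in the gas phase was 7.0 kcal/mol too high.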